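The reactant `C[C:3]#[C:9][C@@H:5](C(F)(F)F)[O:8][CH:6]=[CH2:7]` carries a trifluoromethyl group and one hydrogen on C5, the carbon bonded to O8, and a methyl group on C3, at the far end of the triple bond C3-C9. O8 also bears the vinyl group C6 and C7, with C7 as its methylene end. The step as drawn is `C[C:3]#[C:9][C@@H:5](C(F)(F)F)[O:8][CH:6]=[CH2:7]>>C[C:3]([CH2:7][CH:6]=[O:8])=[C:9]=[CH:5]C(F)(F)F`. C7-C3 forms and O8-C5 breaks, and the six atoms C3, C9, C5, O8, C6 and C7 make up the ring of the transition state. C6-O8 rises to a double bond, C5-C9 rises to a double bond, and C7-C6 drops to a single bond, while C9-C3 is drawn triple on the left and double on the right. As drawn, from left to right, this step is a propargyl Claisen-type [3,3]-sigmatropic rearrangement to an allene. In the computed transition state, the group on the carbon losing its bond to oxygen is pseudo-axial: seen along the breaking bond, it lies nearer than that carbon's hydrogen to the carbon beyond the oxygen; the pseudo-equatorial arrangement was not computed, so this barrier is that of the pseudo-axial arrangement alone and is not shown to be the reaction's lowest.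

From these structures one would expect a concerted shift through one six-membered transition state with no intermediate, and one continuous stage. The forecaster reasoned that breaking O8-C5 early would place positive character on C5. It reasoned that the trifluoromethyl group would punish that character. It concluded that C7-C3 should change before O8-C5. The forecaster pictured a transition state roughly midway between reactant and product. The forecaster reasoned that the barrier would carry the cost of organising a flexible chain into a cycle and of weakening a strong carbon-oxygen bond. It expected the trifluoromethyl group to add somewhat to the cost of that cleavage.

Energies are given in electronic energy at B3LYP-D3(BJ)/def2-SVP in the gas phase, unless something else is named, and a barrier is counted from the minimum at the reactant end of the path. Bond orders are Wiberg bond orders in the IAO basis. The atoms to watch are C3, C7, C5 and O8: at 3% of the stretch of the path in which the bonds change the electronic energy at B3LYP-D3(BJ)/def2-SVP in the gas phase is 13.5 kcal/mol above the minimum at the reactant end of the path, with C7-C3 at 2.62 Å (bond order 0.04), O8-C5 at 1.47 Å (0.88). The blind forecast that the path would run in one stage holds: the path has a single stage.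

Where does the transition state lie? The transition state comes at 40% of the stretch of the path in which the bonds change. Measured by the bonds, the blind forecast that the transition state would be central holds: the two forming and breaking bonds have made 41% of their change in bond order at the transition state, on average: by that measure (under 40% early, over 60% late) it is central; where it lies on the way, in per cent of the stretch, is another measure. The climb to this saddle point comes out as a barrier of 31.5 kcal/mol in electronic energy above the minimum at the reactant end of the path at ωB97M-V/def2-TZVP//B3LYP-D3(BJ)/def2-SVP in the gas phase, next to a barrier of 26.5 kcal/mol in electronic energy above the minimum at the reactant end of the path at B3LYP-D3(BJ)/def2-SVP in the gas phase. The blind forecast of 28.0 kcal/mol for the barrier in electronic energy above the minimum at the reactant end of the path at B3LYP-D3(BJ)/def2-SVP in the gas phase lies 1.5 kcal/mol over the calculated value and counts as a hit.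

Do the two bonds change together or one after the other? C7-C3 reaches half of its change at 52% of the stretch of the path in which the bonds change, and O8-C5 reaches half of its change at 41% of that stretch. The blind forecast that C7-C3 would change before O8-C5 along the path has the numbers leaning against it: they put O8-C5 ahead, though not by enough on every measure for a firm call.

Back at C3, C7, C5 and O8, at 96% of the stretch of the path in which the bonds change the electronic energy at B3LYP-D3(BJ)/def2-SVP in the gas phase is 3.8 kcal/mol below the minimum at the reactant end of the path, with C7-C3 at 1.57 Å (bond order 0.92), O8-C5 at 2.34 Å (0.04). At 96% of that stretch the path is not yet at its end: the energy there lies 18.2 kcal/mol above the minimum at the product end of the path. The step has a reaction energy in electronic energy between the minima at the two ends of the path at B3LYP-D3(BJ)/def2-SVP in the gas phase that comes to -22.0 kcal/mol.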